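I start with what the forecaster could see: two drawn molecules, the bonds that change, and the question. It could see no energy, no length and no bond order. I want to know how far that gets.

The naming comes before anything else: partner A is `[CH2:3]=[CH:2]/[CH:9]=[CH:4]/[N+](=O)[O-]`, which bears C2, C3, C4 and C9, and partner B is `[CH2:5]=[CH:1]C(=O)C(F)(F)F`, which bears C1 and C5. The whole reaction is `O=[N+]([O-])/[CH:4]=[CH:9]/[CH:2]=[CH2:3].O=C(C(F)(F)F)[CH:1]=[CH2:5]>>O=C(C(F)(F)F)[C@@H:1]1[C@@H:4]([N+](=O)[O-])[CH:9]=[CH:2][CH2:3][CH2:5]1`. I read the drawing. C4 carries the nitro group. C1 carries the trifluoroacetyl group. C3 and C5 are methylene ends. Two bonds form, C3-C5 and C4-C1, and a six-membered carbocycle results. C3-C2 drops to a single bond. C9-C4 drops to a single bond. C5-C1 drops to a single bond. C2-C9 rises to a double bond. The reacting atoms make a ring of six atoms at the saddle point, in the exo arrangement, with the trifluoroacetyl carbonyl group s-cis to the C5-C1 double bond.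

Now the forecast. The forecaster reasoned that the nitro group pulls density from one partner and that the trifluoroacetyl group pulls density from the other. It reasoned that neither partner would be a good donor, so the orbital interaction should be weak. The barrier was therefore expected to be high for this class of ring closure. The forecaster thought that bringing two molecules together would add an entropic cost. The forecaster argued that the joining of the two substituted carbons should be the poorer pairing for a polar mechanism. On the lengths, the forecaster reasoned that the bond between the two unsubstituted ends should be the shorter one. The bond between the two substituted carbons was expected to trail and to be the longer one. With both bonds partly made, the forecaster pictured a transition state midway between the two sides.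

I go to the geometry. The optimised saddle point has a C3-C5 distance of 2.06 Å at the transition state. For this bond, the forecast of 2.20 Å for C3-C5 is 0.14 Å longer than the calculated value and counts as a hit. I commit to that and move to the other new bond. There the structure shows a C4-C1 distance of 2.54 Å. The forecast of 2.35 Å for C4-C1 is 0.19 Å shorter than the calculated value.

How does the saddle point move? It has a single imaginary frequency of 421i cm-1. Within that mode, of the stretching of the two forming bonds in the imaginary mode, C3-C5 makes up 78%.

Next I ask how far the bonds have come. A convention is needed here: bond orders are Wiberg bond orders in the IAO basis and charges are IAO charges, at B3LYP-D3(BJ)/def2-SVP. By that measure C3-C5 has made 45% of its change in bond order at the transition state, and C4-C1 has made 22% of its change in bond order. Across the pair, the two forming bonds have made 34% of their change in bond order on average. On where the saddle point lies along the path: the blind forecast that the transition state would be central does not hold: the transition state is early.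

I look at the frontier orbitals too. In the calculation, the gap from the HOMO of partner A to the LUMO of partner B at B3LYP-D3(BJ)/def2-SVP, 4.9 eV, and the gap from the HOMO of partner B to the LUMO of partner A at B3LYP-D3(BJ)/def2-SVP, 5.0 eV, are about the same. As for charge flow, partner A has given up 0.07 e of charge at the transition state.

Energy is what remains. The convention: what follows is free energy (harmonic, 1 atm) at ωB97M-V/def2-TZVP on geometries from B3LYP-D3(BJ)/def2-SVP in the gas phase wherever nothing else is named, with each barrier counted from the separated molecules. Bending the partners into shape has its price, and the electronic distortion energy of partner A at B3LYP-D3(BJ)/def2-SVP in the gas phase, 17.5 kcal/mol, is larger than that of partner B, 9.7 kcal/mol. Set against this is an electronic interaction energy of -18.9 kcal/mol between the two distorted partners at the transition state at B3LYP-D3(BJ)/def2-SVP in the gas phase. The product side comes with a reaction energy in free energy (harmonic, 1 atm) between the separate, relaxed molecules of the two sides at ωB97M-V/def2-TZVP//B3LYP-D3(BJ)/def2-SVP in the gas phase that comes to -27.8 kcal/mol. The climb itself comes out as a 32.1 kcal/mol barrier in free energy (harmonic, 1 atm) above the separated molecules at ωB97M-V/def2-TZVP//B3LYP-D3(BJ)/def2-SVP in the gas phase. Concerning that height, the blind forecast of 33.0 kcal/mol for the barrier in free energy (harmonic, 1 atm) above the separated molecules at ωB97M-V/def2-TZVP//B3LYP-D3(BJ)/def2-SVP in the gas phase lies 0.9 kcal/mol over the calculated value and counts as a hit.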